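`F[C:7](F)([F:8])[c:10]1[cH:5]cc[cH:6][c:11]1-[c:4]1[n:2]2c(ccc(NC3CC3)[n:1]2)n[n:9]1`

Around the bond C11-C4 sit the groups that matter in this one: `F[C:7](F)([F:8])[c:10]1[cH:5]cc[cH:6][c:11]1-[c:4]1[n:2]2c(ccc(NC3CC3)[n:1]2)n[n:9]1`. Next to the axis, C6 bears a hydrogen, C10 bears a trifluoromethyl group, N9 is bare and N2 belongs to a fused ring. No bond forms or breaks: this is a rotation about the bond linking two aromatic rings, through the flat form. The benzene ring hangs on C4 through C11, the five-membered ring of the fused bicycle holds C4, N2 and N9, and a cyclopropylamino group sits out on the six-membered ring, well away from the axis. The origin of both energies and geometries is the neural network potential OrbMol v2.

The forecaster began from the ring pair: a benzene ring carrying the trifluoromethyl group at C10, joined to C4 of the triazole ring, with the lone pair of N1 aimed back toward the aryl ring. From the drawing alone, the forecaster pictured a strongly twisted start, with the trifluoromethyl group unable to share a plane with either neighbour of C4 and its fluorine lone pairs repelling those on N9 and N1. Some conjugation across C11-C4 pulled toward flatness, but only weakly, and the forecaster stopped short of a full perpendicular. In the flat form at issue, the forecaster placed the bulky group on the friendlier side, beside a bare N9, where the five-membered ring splayed its substituent angles outward and left extra room. Even then, C7 and its fluorines were pressed against the N9 lone pair, so the forecaster charged both a steric and an electrostatic cost, bent the ring bonds in-plane and had the trifluoromethyl group gear one fluorine out of plane. On the other side, H6 on C6 faced N2 and N1, and the forecaster counted a weak attraction to the N1 lone pair, plus regained conjugation, as partial refunds. The forecaster therefore settled on a moderate barrier, well below that of a doubly hindered biaryl and clearly above that of an unsubstituted one.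

Now the calculation, in the order I walked through it. The twist of one ring against the other goes from about 55° before the turn to 1° in the transition state and to about 55° after the turn. The guess of 65° for the twist at the start was about 10° too wide. Next, which atoms meet during the turn. At the transition state C10 faces N9 and C6 faces N2. The torsion C10-C11-C4-N2 is -179° at the transition state. A second flat form, C10 beside N2, was left out. Worth sketching that pairing by hand, labels included, before reading on. Next on my page come the numbers for the ring joint. Before the turn C11-C4 is 1.47 Å, at the transition state 1.48 Å, after the turn 1.47 Å. The angle C11-C4-N2 runs from 124° through 127° in the transition state to 124°. Now the contacts, side by side in my notes. Where C10 passes N9, F8···N9 closes to 2.72 Å at the saddle. At the saddle point, where C6 meets N2, H6···N1 is down to 2.11 Å. Then the trifluoromethyl group, attached to the ring through C7. C7-C10 turns as well on the way. The torsion F8-C7-C10-C5 measures -118° in the transition state.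

Energies last, with a note on where they come from. The potential approximates ωB97M-V with def2-TZVPD. Keep that beside every figure below. Gas-phase electronic energy is meant, measured from the starting minimum. The turn costs a 4.0 kcal/mol barrier. The barrier rests on one initial conformer. The guess for the barrier, 9.0 kcal/mol, lay 5.0 kcal/mol too high. The end minus the start comes to 0.2 kcal/mol, and the two count as level.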